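Start with the ring where the bonds change, in this step: `C/[CH:6]=[CH:8]/[CH:7]=[CH2:5].FC[CH:9]=[O:3]>>C[C@H:6]1[CH:8]=[CH:7][CH2:5][O:3][C@@H:9]1CF`. At the saddle point the reacting atoms C5, C7, C8, C6, C9 and O3 form a ring of six atoms, and the transition state is exo. The step drawn here, read from left to right, is a hetero-Diels-Alder reaction of a diene with a heterodienophile.

Reading the drawing: C5 is the methylene end of `[CH2:5]=[CH:7]/[CH:8]=[CH:6]/C`, C6 carries the methyl group, and C9 is the carbonyl carbon of `[O:3]=[CH:9]CF`, carrying the fluoromethyl group. C6-C9 forms and C5-O3 forms. C6-C8 drops to a single bond, C7-C5 drops to a single bond, C9-O3 drops to a single bond, and C8-C7 rises to a double bond. In the product O3 is bonded to C5 and C9, the methyl group stays on C6 and the fluoromethyl group stays on C9.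

Note for later: the saddle point and the minima on both sides were optimised at B3LYP-D3(BJ)/def2-SVP, and every other level here is a single point on those structures. Open questions: how high is the saddle point above the two starting molecules, how much energy does the step release, and what do those two numbers become when the level is exchanged and the structures are kept?

Convention for these notes: unless something else is named, an energy here is an electronic energy at B3LYP-D3(BJ)/def2-SVP in the gas phase and a barrier is counted from the separated molecules. Start at the geometry's own level, where the calculation gives a 19.5 kcal/mol barrier at B3LYP-D3(BJ)/def2-SVP in the gas phase, in electronic energy, above the separated molecules. For the whole step, the same structures yield a reaction energy of -27.6 kcal/mol at B3LYP-D3(BJ)/def2-SVP in the gas phase, in electronic energy, between the separate, relaxed molecules of the two sides.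

These levels differ in basis set alone, and I go through them one basis set after another. What comes out of the first single point? The saddle point stands at an 18.8 kcal/mol barrier at B3LYP-D3(BJ)/6-31G(d)//B3LYP-D3(BJ)/def2-SVP in the gas phase, in electronic energy, above the separated molecules. The step itself comes to a reaction energy of -27.4 kcal/mol at B3LYP-D3(BJ)/6-31G(d)//B3LYP-D3(BJ)/def2-SVP in the gas phase, in electronic energy, between the separate, relaxed molecules of the two sides. For the shift, in electronic energy in the gas phase, the change from B3LYP-D3(BJ)/def2-SVP to B3LYP-D3(BJ)/6-31G(d)//B3LYP-D3(BJ)/def2-SVP moves the barrier, counted from the separated molecules, by 0.7 kcal/mol: the two values count as about the same.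

Then the remaining basis set. Here the computed saddle point has a 24.3 kcal/mol barrier at B3LYP-D3(BJ)/def2-TZVP//B3LYP-D3(BJ)/def2-SVP in the gas phase, in electronic energy, above the separated molecules. The two ends of the step are separated by a reaction energy of -19.6 kcal/mol at B3LYP-D3(BJ)/def2-TZVP//B3LYP-D3(BJ)/def2-SVP in the gas phase, in electronic energy, between the separate, relaxed molecules of the two sides. As for the shift, in electronic energy in the gas phase, the change from B3LYP-D3(BJ)/def2-SVP to B3LYP-D3(BJ)/def2-TZVP//B3LYP-D3(BJ)/def2-SVP raises the barrier, counted from the separated molecules, by 4.8 kcal/mol. Outside that comparison, ωB97M-V/def2-TZVP, which benchmarks usually find more accurate, gives this step a barrier of 26.5 kcal/mol and a reaction energy of -27.5 kcal/mol on the same geometries.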